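How much does the computed barrier of `[H]/N=[CH:7]\[O:8][C:6](=O)O>>O=[CH:6]O.N=[C:7]=[O:8]` depend on the kind of calculation, and what do I allow for on a next step like it?

Take the bonds that have to be made and broken: C6-H7 forms, C7-H7 breaks, C6-O8 breaks, and C7-O8 rises to a double bond. The class of this step gathers steps that start from one molecule, drawn from two public data sets and recomputed alike, in each of which, as here, a carbon-hydrogen bond forms, a carbon-hydrogen bond breaks, a carbon-oxygen bond breaks and a carbon-oxygen single bond becomes a double bond. In the steps of one class the same bonds change and the same ones share an atom; the members have at most 9 non-hydrogen atoms.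

Now let us read the drawing slowly. The reactant is a single open chain of six non-hydrogen atoms. C7 has three neighbours: H7, O8 and a nitrogen joined to it by a double bond, and that nitrogen carries a hydrogen of its own. O8 is the bridge between C7 and C6, and the two carbons have no other link. Besides O8, C6 carries a carbonyl oxygen and a hydroxyl group. H7 starts three bonds away from C6, along the path through C7 and O8. At the saddle point, the reacting atoms C6, H7, C7 and O8 form a ring of four atoms. The one molecule ends up as two: formic acid, in which C6 now bears the former H7, and isocyanic acid, in which C7 now bears the nitrogen and O8 and no hydrogen.

Both barriers are electronic energies in the gas phase, counted from the minimum at the reactant end of the path, on geometries from B3LYP-D3(BJ)/def2-SVP. From M06-2X/def2-TZVP to ωB97M-V/def2-TZVP this step's barrier goes from 83.2 kcal/mol to 80.8 kcal/mol: by -2.4 kcal/mol. Among the 64 steps of its class computed alike the median move is -2.3 kcal/mol; between -2.9 kcal/mol and -1.5 kcal/mol lie eight of ten: this step lies inside that span. Take the barrier at M06-2X/def2-TZVP of a next step computed alike and add the median of its class; the barrier at ωB97M-V/def2-TZVP should lie within 0.8 kcal/mol of that: eight of ten or more of the counted steps lay inside. Taken as it is, this step's barrier at M06-2X/def2-TZVP misses the one at ωB97M-V/def2-TZVP by 2.4 kcal/mol; adding the median gives 80.9 kcal/mol and leaves 0.1 kcal/mol: within the allowance. The 64 steps counted include this step.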